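Student: How high is the barrier when `[H]/N=C/CC(C)(C)C=O` hands two hydrogens across to give `CC(C)(CO)CC#N`, and what does the saddle point look like?

Tutor: Let me begin with what a forecaster said who saw only the drawn structures. The forecaster pictured two hydrogens changing hands in a single event, one moving like a hydride between the two carbons and one moving like a proton from nitrogen to oxygen. It reasoned that the two transfers would depend on each other, since the carbon could give up its hydrogen only if the nitrogen gave up its own. The forecaster thought that the carbon bearing the two methyl groups would bring the two arms of the chain close to each other. It expected a costly reorganisation of the electrons all the same, and it guessed a barrier to suit. The forecaster argued that the joint motion of two hydrogens should keep the transition state central. For the proton it expected a stretched bond to nitrogen, and it expected the new bond to oxygen to be somewhat longer than that one.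

Now the structures themselves, with labels: `CC(C)(C/[CH:7]=[N:3]/[H])[CH:4]=[O:6]>>CC(C)(C[C:7]#[N:3])[CH2:4][OH:6]`. Both hydrogens change their partner between the reactant and the product. C4-H7 forms and O6-H3 forms. C7-H7 breaks and N3-H3 breaks. The reacting atoms H7, C7, N3, H3, O6 and C4 make up a ring of six atoms at the transition state. In the product C7 and N3 belong to a cyano group, and C4 and O6 belong to a primary alcohol.

The geometry comes next. The calculation places C4-H7 at 1.33 Å and O6-H3 at 1.46 Å and C7-H7 at 1.38 Å and N3-H3 at 1.16 Å at the transition state. To say how far each bond has changed we need a convention: the charges are IAO charges and the bond orders are of Wiberg's kind, in the IAO basis, at B3LYP-D3(BJ)/def2-SVP on the data set's geometries. For the hydrogen between the two carbons the calculation gives a bond order of 0.48 for C4-H7 at the transition state and a bond order of 0.41 for C7-H7. For the hydrogen between nitrogen and oxygen it gives a bond order of 0.60 for N3-H3 and a bond order of 0.28 for O6-H3. On the carbon pair: at the transition state, C7-H7 and C4-H7 are about equally far along. On the nitrogen and oxygen pair: at the transition state, N3-H3 and O6-H3 are about equally far along. Setting one hydrogen beside the other: C4-H7 is further along than O6-H3 at the transition state. As shares of each change, C4-H7 stands at 51% of its change in bond order at the transition state, and O6-H3 stands at 33% of its change in bond order. Over the whole set, the four forming and breaking bonds have made 43% of their change in bond order on average. The two heavy-atom bonds of the ring show a bond order of 2.23 for C7-N3 and a bond order of 1.38 for C4-O6. The charges tell what kind of hydrogen each one is: the calculation finds H7 with a charge of 0.09 e and H3 with a charge of 0.28 e.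

Now your question about the height. A word on conventions: what follows is electronic energy at B3LYP-D3/TZVP in the gas phase wherever nothing else is named, with each barrier counted from the reactant as the data set optimised it on its own. Bond orders and charges are ours, at B3LYP-D3(BJ)/def2-SVP on the geometries of the RGD1 data set; the energies are that set's own, at B3LYP-D3/TZVP; the set assigned the saddle point to this reaction with a trained classifier, and it reports no path followed from it at a DFT level. The calculation gives a barrier of 64.9 kcal/mol in electronic energy at B3LYP-D3/TZVP in the gas phase (above the reactant as the data set optimised it on its own). For the two sides of the equation it gives a reaction energy of -9.9 kcal/mol in electronic energy at B3LYP-D3/TZVP in the gas phase (between the molecules of the two sides, each as the data set optimised it on its own). For the way back it gives a 74.8 kcal/mol reverse barrier in electronic energy at B3LYP-D3/TZVP in the gas phase (above the product as the data set optimised it on its own).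

That leaves the forecast, item by item. On the height: the blind forecast of 42.0 kcal/mol for the barrier in electronic energy at B3LYP-D3/TZVP in the gas phase (above the reactant as the data set optimised it on its own) came out 22.9 kcal/mol too low. On the character of the saddle point: the blind forecast that the transition state would be central holds: the transition state is central. On the bond to oxygen: the blind forecast of 1.30 Å for O6-H3 at the transition state came out 0.16 Å too short. On the bond to nitrogen: the forecast of 1.22 Å for N3-H3 came out 0.06 Å too long, which counts as a hit.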